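`CC[C:4]1([Cl:6])[N:8]=[N:7]1>>CC[C:4][Cl:6].[N:8]#[N:7]`

`COC(=O)OC[C:4]1([Cl:6])[N:8]=[N:7]1>>COC(=O)OC[C:4][Cl:6].[N:8]#[N:7]`

One class holds both reactions shown: taken from left to right as drawn, either one is a loss of dinitrogen from a diazirine to a carbene.

One group separates the two reactions: the methyl member carries a methyl group where the methoxycarbonyloxy member carries a methoxycarbonyloxy group, and in each member that group is bonded to the methylene carbon attached to C4. On the left-hand side of each reaction stands a single molecule with a three-membered ring of C4, N7 and N8, in which N7 and N8 are joined by a double bond; the ring carbon C4 also bears Cl6 and the methylene carbon. On the right-hand side stand two separate molecules: dinitrogen, made up of N7 and N8, and the carbene, in which C4 keeps Cl6 and the methylene carbon as its two neighbours. In both members C4-N7 and C4-N8 break, so the ring is gone from the right-hand side. The right-hand side has a triple bond between N7 and N8 where the left-hand side has the double bond. The changed group sits further off from the atoms whose bonds change, on both sides of each reaction: the methylene carbon stands between it and C4.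

The reaction energies compared are electronic ones, from the single level B3LYP-D3(BJ)/def2-SVP; reaction energies are ranked with their signs, the more negative being the lower, and not ranked at 1.0 kcal/mol or less apart; the structures of reactants and products were optimised once, in the gas phase, and both media use them; both reaction energies are defined alike: the difference between the separate, relaxed molecules of the two sides, with the left-hand side subtracted. In the gas phase the methyl member shows a reaction energy of 14.6 kcal/mol, the methoxycarbonyloxy member one of 11.4 kcal/mol: the methoxycarbonyloxy member is lower in reaction energy by 3.2 kcal/mol. Taken in a conductor-like polarizable continuum model of acetonitrile, the reaction energy is 12.3 kcal/mol in the methyl member's case and 9.7 kcal/mol in the methoxycarbonyloxy member's; the difference comes to 2.6 kcal/mol, and the lower value belongs to the methoxycarbonyloxy member. Run the methoxycarbonyloxy member's reaction forwards and the methyl member's backwards, on paper: the energy of that exchange is the methoxycarbonyloxy member's reaction energy less the methyl member's. The methyl member's reaction energy shifts by -2.3 kcal/mol between the gas phase and the conductor-like model of acetonitrile; the methoxycarbonyloxy member's shifts by -1.7 kcal/mol: the difference goes from -3.2 kcal/mol to -2.6 kcal/mol, a change of 0.6 kcal/mol. For 75 pairs from 57 reactions of the class, by size, reaction energies shift by 1.6 kcal/mol in the median and differences change by 0.3 kcal/mol; eight in ten differences change by no more than 0.5 kcal/mol; ranking is possible in the gas phase for 55 pairs: in the conductor-like model of acetonitrile the ranking comes out the same in 53, opposite in none, too close to call in 2; that count includes this pair. For one more pair from the class, estimate the difference in the conductor-like model of acetonitrile by the one in the gas phase; eight times out of ten the two lie within 0.5 kcal/mol; the lower member stays the lower in 53 of 55 pairs that can be ranked; the 0.3 kcal/mol of a difference compares with 1.6 kcal/mol for a reaction energy on its own: at least double; what is measured is the change of medium, not the error of the continuum model. The rule, applied to this pair, misses by 0.6 kcal/mol, outside the 0.5 kcal/mol allowed; and the methoxycarbonyloxy member keeps the lower reaction energy from the gas phase to the conductor-like model of acetonitrile.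

How often such an estimate holds was counted on some computed cases of the class; for further cases it may hold less often.

On the same geometries the more reliable ωB97M-V/def2-TZVP gives gas-phase reaction energies of +8.7 kcal/mol for the methyl member and +5.4 kcal/mol for the methoxycarbonyloxy member.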